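Let us start at the board with the bonds. In `N#CC[C@@H:7]1[CH:5]=[CH:6][CH2:3][N:4]=[N:1]1` two ring bonds go: C7-N1 breaks and C3-N4 breaks. The two nitrogens leave as `N#N`, and the four carbons that stay behind become the diene `[CH2:3]=[CH:6]/[CH:5]=[CH:7]\CC#N`. Along the carbon chain, C7-C5 rises to a double bond, C6-C3 rises to a double bond, and C5-C6 drops to a single bond; between the nitrogens, N1-N4 rises to a triple bond. The cyanomethyl group hangs on C7 and takes no part in the bond changes as drawn.

So there is one saddle point between ring and fragments. How high does it stand? And how many different numbers can we rightly call its barrier?

We fix a convention at this point: the level is ωB97M-V/def2-TZVP//B3LYP-D3(BJ)/def2-SVP in the gas phase and the energies are given in electronic energy, unless something else is named; a barrier is counted from the reactant at its lowest located minimum. Under that convention the calculation finds a barrier in electronic energy above the reactant at its lowest located minimum at ωB97M-V/def2-TZVP//B3LYP-D3(BJ)/def2-SVP in the gas phase that comes to 17.3 kcal/mol.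

Now we walk through the kinds of energy, one at a time. With the vibrational ground state included we write a barrier in electronic energy with zero-point energy above the reactant at its lowest located minimum at ωB97M-V/def2-TZVP//B3LYP-D3(BJ)/def2-SVP in the gas phase that comes to 15.3 kcal/mol. The enthalpy of activation is the difference in enthalpy between the saddle point and the reactant, that is, the electronic difference with zero-point and thermal terms added on both sides. For our ring it appears as a barrier in enthalpy above the reactant at its lowest located minimum at ωB97M-V/def2-TZVP//B3LYP-D3(BJ)/def2-SVP in the gas phase that comes to 15.6 kcal/mol. As for the thermal correction itself, going from electronic energy to enthalpy at B3LYP-D3(BJ)/def2-SVP in the gas phase lowers the barrier, counted from the reactant at its lowest located minimum, by 1.7 kcal/mol. Next on the board comes a barrier in free energy (harmonic, 1 atm) above the reactant at its lowest located minimum at ωB97M-V/def2-TZVP//B3LYP-D3(BJ)/def2-SVP in the gas phase that comes to 14.9 kcal/mol. Treating the soft vibrations differently, we get a barrier in free energy (low modes after Grimme, 1 atm) above the reactant at its lowest located minimum at ωB97M-V/def2-TZVP//B3LYP-D3(BJ)/def2-SVP in the gas phase that comes to 15.0 kcal/mol.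

What do other levels make of the same geometries? Side by side, the barrier in electronic energy above the reactant at its lowest located minimum in the gas phase, always with the saddle point and the minima on both sides as optimised at B3LYP-D3(BJ)/def2-SVP, comes to 13.9 kcal/mol at B3LYP-D3(BJ)/def2-SVP, 17.8 kcal/mol at ωB97X-D/6-311+G(d,p), 17.7 kcal/mol at ωB97X-D/def2-TZVP and 17.3 kcal/mol at ωB97M-V/def2-TZVP. Against the geometry's own level, in electronic energy in the gas phase, the change from B3LYP-D3(BJ)/def2-SVP to ωB97X-D/6-311+G(d,p)//B3LYP-D3(BJ)/def2-SVP raises the barrier, counted from the reactant at its lowest located minimum, by 3.9 kcal/mol. Likewise, in electronic energy in the gas phase, the change from B3LYP-D3(BJ)/def2-SVP to ωB97X-D/def2-TZVP//B3LYP-D3(BJ)/def2-SVP raises the barrier, counted from the reactant at its lowest located minimum, by 3.8 kcal/mol.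

One entry is still missing from our column of kinds, the other standard state, and there we note a barrier in free energy (low modes after Grimme, 1 M) above the reactant at its lowest located minimum at ωB97M-V/def2-TZVP//B3LYP-D3(BJ)/def2-SVP in the gas phase that comes to 15.0 kcal/mol.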